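The phenyl member as drawn: `O=c1o[c:5](-c2ccccc2)[cH:8][cH:7][cH:6]1.OC[C:3]#[CH:2]>>O=C1O[C@:5]2(c3ccccc3)[CH:8]=[CH:7][C@H:6]1[CH:2]=[C:3]2CO`

The methyl member as drawn: `C[c:5]1oc(=O)[cH:6][cH:7][cH:8]1.OC[C:3]#[CH:2]>>C[C@@:5]12OC(=O)[C@@H:6]([CH:7]=[CH:8]1)[CH:2]=[C:3]2CO`

The two reactions shown share their class: either one, taken from left to right as drawn, is a Diels-Alder reaction of a 2-pyrone with an alkyne.

Same in both reactions: the alkyne partner, with a hydrogen on C2 and a hydroxymethyl group on C3, and the labelling of the six-membered pyrone ring. Left-hand side, each member: two separate molecules, the substituted pyrone and that alkyne. Right-hand side, each member: one bicyclic lactone. Note for later: C5 and C6 are its bridgeheads, joined by three two-atom bridges, namely C7-C8, C2-C3, and the ring oxygen with the carbonyl carbon.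

Bond changes, the same for both members. New on the right-hand side: C6-C2 and C5-C3, neither of which exists on the left-hand side. C2-C3 is a triple bond on the left-hand side and a double bond on the right-hand side. In the pyrone ring, C6-C7 and C8-C5 each drop to a single bond, and C7-C8 rises to a double bond. As drawn, every pair of atoms bonded on the left-hand side is still bonded on the right-hand side.

The one group that changes: phenyl in the phenyl member, methyl in the methyl member. On the left-hand side it sits directly on C5, a ring carbon bonded to the ring oxygen and C8. On the right-hand side it is still on C5, now a bridgehead whose fourth bond is the new C5-C3. So the group stands on an atom whose bonds change, on both sides.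

Right-hand side less left-hand side, taken between the separate, relaxed molecules of the two sides: that is either member's reaction energy; reactants and products keep the structures optimised at B3LYP-D3(BJ)/def2-SVP, at whichever level their energy is computed; gas phase and electronic energy are common to the four reaction energies; two reaction energies within 1.0 kcal/mol of each other are too close to call; otherwise the more negative one is named as the lower.

The phenyl member's reaction energy at B3LYP/def2-SVP amounts to -23.3 kcal/mol, the methyl member's to -28.1 kcal/mol; the difference comes to 4.8 kcal/mol, and the lower value belongs to the methyl member.

At B3LYP-D3(BJ)/def2-SVP, -33.9 kcal/mol is computed as the reaction energy of the phenyl member, -37.4 kcal/mol as that of the methyl member; the difference comes to 3.5 kcal/mol, and the lower value belongs to the methyl member.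

The methyl member's reaction energy less the phenyl member's equals the energy of an exchange on paper, in which the methyl member's reaction runs forwards and the phenyl member's backwards.

Putting B3LYP-D3(BJ)/def2-SVP in place of B3LYP/def2-SVP shifts the phenyl member's reaction energy by -10.6 kcal/mol and the methyl member's by -9.3 kcal/mol; with its sign, the difference is -4.8 kcal/mol before and -3.5 kcal/mol after the change, 1.3 kcal/mol apart.

For this class the count runs over 533 pairs, which draw on 315 reactions: 1.1 kcal/mol is the median size of a difference's change, 8.9 kcal/mol that of a reaction energy's shift; in eight pairs out of ten the change is 2.3 kcal/mol or less; a lower member is named at B3LYP/def2-SVP in 419 pairs; at B3LYP-D3(BJ)/def2-SVP that member stays lower in 364, gives way in 4, and the call is too close in 51; this pair is part of that count.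

Given a further pair from this class, take the difference as it stands at B3LYP/def2-SVP and use that value at B3LYP-D3(BJ)/def2-SVP: eight pairs out of ten stay within 2.3 kcal/mol; the lower member stays the lower in 364 of 419 pairs that can be ranked; single reaction energies are shifted at least twice as much, 8.9 kcal/mol against 1.1 kcal/mol in the median; agreement between the two settings is counted; the accuracy of either level is a separate matter.

Held against that rule, this pair's difference changes by 1.3 kcal/mol, within the rule's 2.3 kcal/mol; the ranking is the same both times: the methyl member lies lower at B3LYP/def2-SVP and at B3LYP-D3(BJ)/def2-SVP.

How often such an estimate holds was counted on some computed cases of the class; for further cases it may hold less often.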